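`C[N+:7](C)([O-:1])[CH2:6][C:8]#[C:2]c1cccnc1`

C2-O1 has to be made and C6-N7 has to be broken in `C[N+:7](C)([O-:1])[CH2:6][C:8]#[C:2]c1cccnc1>>C[N:7](C)[O:1][C:2](c1cccnc1)=[C:8]=[CH2:6]`. As drawn, from left to right, this step is a [2,3] shift of propargylamine N-oxides to O-allenyl hydroxylamines.

What is the molecule on the left? It is `C[N+:7](C)([O-:1])[CH2:6][C:8]#[C:2]c1cccnc1`, an amine oxide. N7 bears a formal positive charge and four partners: two methyl groups, the methylene carbon C6, and O1, which bears a formal negative charge. C6 is joined to C8, and C8 is joined to C2 by a triple bond. C8 bears no substituent. C2 carries a pyridine ring, attached through a ring carbon that is separated from the ring nitrogen by one further ring carbon.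

What stands on the right? It is `[CH2:6]=[C:8]=[C:2]([O:1][N:7](C)C)c1cccnc1`, an allene with no formal charges, and its chain ends in the methylene carbon C6. N7 has three partners here: two methyl groups and O1.

Which bonds differ between the two sides? C2-O1 is the new bond, and C2 now carries both O1 and the pyridine ring. C6-N7 is gone. C8-C6 rises to a double bond. C2-C8, triple on the left, is double on the right.

All energies are electronic energies in the gas phase; the geometries come from B3LYP-D3(BJ)/def2-SVP and stay the same at both levels; by reaction energy is meant the difference between the reactant and the product, each at its lowest located minimum. At B3LYP-D3(BJ)/def2-SVP this step's reaction energy is -19.5 kcal/mol; at B3LYP-D3(BJ)/def2-TZVP it is -13.4 kcal/mol; the shift is +6.1 kcal/mol. For this class (36 counted steps), the median shift is +4.8 kcal/mol, with eight of ten between +4.1 kcal/mol and +6.2 kcal/mol; this step, one of those counted, lies inside that span. For a further step of this class, add 4.8 kcal/mol to its reaction energy at B3LYP-D3(BJ)/def2-SVP to estimate the one at B3LYP-D3(BJ)/def2-TZVP, give or take 1.4 kcal/mol, that span's farthest reach from its median; the margin tells how well the one level can stand in for the other in this class, not how accurate either is. Worked on this step, -19.5 kcal/mol plus 4.8 kcal/mol makes -14.7 kcal/mol, where B3LYP-D3(BJ)/def2-TZVP gives -13.4 kcal/mol, a gap of 1.3 kcal/mol, inside the margin; if the 4.8 kcal/mol is left out, the gap comes to 6.1 kcal/mol.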